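Look at what sits on the reacting atoms in this reaction: `C[C:5]#[N+:3][CH2-:1].CN(C)[CH:2]=[CH2:8]>>CN(C)[C@@H:2]1[C:5](C)=[N:3][CH2:1][CH2:8]1`. Start on the left, with `C[C:5]#[N+:3][CH2-:1]`. C5 carries a methyl group, the one substituent on this molecule. C1 is a methylene end with two hydrogens and a negative formal charge. Between them stands N3, with a positive formal charge.

Now turn to the molecule on the right, `CN(C)[CH:2]=[CH2:8]`. What do you find on its two alkene carbons? C2 bears a dimethylamino group and one hydrogen, so the nitrogen of that group stands right next to a reacting atom. C8 is a methylene end with two hydrogens. That gives you one substituted carbon and one methylene carbon on each side of the reaction, and you will want to keep them apart as you read on.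

As drawn, from left to right, this step is a 1,3-dipolar cycloaddition of a nitrile ylide to an alkene.

So which end of one molecule meets which end of the other? Read the labels and you have the answer. The new bond C5-C2 forms between the carbon with the methyl group and the carbon with the dimethylamino group. The new bond C1-C8 forms between the two methylene ends. Two bonds form, then, and the drawn structures mark none as broken. The double bond C2-C8 drops to a single bond. C1-N3 is drawn as a single bond on both sides of the arrow.

What do you have at the end? The product is `CN(C)[C@@H:2]1[C:5](C)=[N:3][CH2:1][CH2:8]1`. Walk around it: C2, C5, N3, C1 and C8 make a ring of five atoms. In that ring C5 keeps its methyl group and now stands in a carbon-nitrogen double bond. C2 keeps its dimethylamino group and its hydrogen, and it is drawn as a stereocentre. C1 and C8 are neighbouring methylene groups, with C1 joined to N3 and C8 joined to C2. The two carbons that bear groups are neighbours as well. The formal charges of the left-hand molecule are gone from the drawn product, which is neutral at every atom.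

Counted from the complex of the two partners, the energies are electronic, at B3LYP-D3(BJ)/def2-SVP in the gas phase; how far a bond has come is measured by the share made of its change in Wiberg bond order from end to end of the path.

The barrier comes to 14.9 kcal/mol, the reaction energy to -59.1 kcal/mol.

At the saddle point C5-C2 measures 2.35 Å (bond order 0.25) and C1-C8 measures 2.48 Å (bond order 0.27).

There the two forming bonds have come 26% of their way on the mean; in its class, 166 steps computed alike, the median is 23% and eight of ten lie between 17% and 27%: this step lies at the upper edge of that span, within a point of its end.

These steps split at their median reaction energy, -61.9 kcal/mol: the more downhill half has its saddle points at a median of 22%, the other half at 24%: in this class the bonds have come less far at the saddle points of the more downhill steps; this step is of the less downhill half.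

Over 87 classes computed alike the classes' saddle points lie at a median of 27% in the most downhill third of the classes, by their median reaction energies (-107.9 kcal/mol to -31.5 kcal/mol), of 39% in the middle third and of 51% in the third at the uphill end (-9.5 kcal/mol to +39.7 kcal/mol); this step's class, at -61.9 kcal/mol, stands in the first third; for related steps textbooks know this direction, the more downhill the earlier the saddle point, as the Hammond postulate.

Within 6 points of the median of this step's class: there lie eight of ten or more of its steps, and so much a next step of the class has to allow for; less far the more downhill that next step is. For steps of this kind the more reliable ωB97M-V/def2-TZVP puts the reaction energy about 8 kcal/mol lower than B3LYP-D3(BJ)/def2-SVP does, which would make it about -67 kcal/mol for this step. At ωB97M-V/def2-TZVP the median reaction energy for this step's class would be about -70 kcal/mol in place of -61.9 kcal/mol.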